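I read the drawing: `c1coc([CH2:5][C:9][Cl:2])c1>>c1coc(/[CH:5]=[CH:9]\[Cl:2])c1`. C5 sits on the furan ring. It carries H5 and a second hydrogen. C9 is bonded to C5 and to Cl2, and it carries no hydrogen. On the right side, the former H5 sits on C9, C5 keeps its other hydrogen, and C5 and C9 share a double bond. Cl2 stays on C9 in the drawing. The ring keeps its drawn bonds on both sides.

The step drawn here, read from left to right, is a 1,2-shift of hydrogen in a singlet carbene.

Now I list the changes. H5-C9 forms. H5-C5 breaks. C5-C9 rises to a double bond. That gives me my questions. Where does H5 stand at the transition state? How far has each bond changed there? Which carbon gains electrons on the way? How high is the climb, and where does the step end?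

I take the geometry now. I need both ends of the journey as reference. The path has H5-C5 measuring 1.11 Å at the reactant end of the path at one end and H5-C9 measuring 1.09 Å at the product end of the path at the other. At the saddle point, I find lengths of 1.42 Å for H5-C9 and 1.25 Å for H5-C5 at the transition state.

Next comes the progress of each bond. By bond order is meant the Wiberg bond order in the IAO basis, by charge the IAO charge, at B3LYP-D3(BJ)/def2-SVP. H5-C9 has made 36% of its change in bond order at the transition state, and H5-C5 has made 40% of its change in bond order. On average the two forming and breaking bonds stand at 38% of their change in bond order. I also look at the heavy atoms around the moving hydrogen. The saddle point has C5-C9 with a bond order of 1.35, along with Cl2-C9 with a bond order of 1.11.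

Where does this place the saddle point between reactant and product? The transition state is early.

I turn to the electrons and compare each atom with its starting value. The carbon that H5 is leaving has a charge of -0.28 e on C5 at the reactant end of the path and a charge of -0.18 e on C5 at the transition state. The carbon that receives it has a charge of -0.15 e on C9 at the reactant end of the path and a charge of -0.26 e on C9 at the transition state. The travelling hydrogen has a charge of 0.19 e on H5 at the reactant end of the path and a charge of 0.25 e on H5 at the transition state.

Only the energy remains, and I fix my reference for it now. Barriers are counted from the reactant at its lowest located minimum; unless something else is named they are given in electronic energy, in the gas phase, at ωB97M-V/def2-TZVP//B3LYP-D3(BJ)/def2-SVP. The calculation gives this hydrogen shift an 8.0 kcal/mol barrier in electronic energy above the reactant at its lowest located minimum at ωB97M-V/def2-TZVP//B3LYP-D3(BJ)/def2-SVP in the gas phase. My last question is where the step ends. It ends with a -61.6 kcal/mol reaction energy in electronic energy between the separate, relaxed molecules of the two sides at ωB97M-V/def2-TZVP//B3LYP-D3(BJ)/def2-SVP in the gas phase.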